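What do the two molecules carry at their reacting atoms, and what margin do I keep on a further step like this one?

Start from the groups at the reacting atoms in the drawing: `CO[C:6](C)=[C:7]=O.C[C:3]1=[CH:8]C1>>CO[C@@:6]1(C)[C:7](=O)[C@H:8]2C[C@@:3]12C`. As drawn, from left to right, this step is a [2+2] cycloaddition of a ketene with an alkene to a cyclobutanone. The ketene is `CO[C:6](C)=[C:7]=O`: C6 carries a methoxy group and a methyl group and is doubly bonded to C7, and C7 is doubly bonded to oxygen. The alkene is the methylcyclopropene `C[C:3]1=[CH:8]C1`: its double bond, C8-C3, lies in a three-membered ring, where C3 carries a methyl group, C8 carries one hydrogen, and a ring methylene links the two.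

The product is the single bicyclic ketone `CO[C@@:6]1(C)[C:7](=O)[C@H:8]2C[C@:3]21C`. Two bonds form, and each joins a ketene carbon to a ring carbon. In C6-C3, the carbon with the methoxy and methyl groups bonds to the ring carbon with the methyl group. In C7-C8, the ketene's central carbon bonds to the ring carbon with the hydrogen. C6-C7 drops to a single bond, and C8-C3 drops to a single bond. C6, C7, C8 and C3 now make up a four-membered ring, which shares C8-C3 with the three-membered ring. The product is drawn as one stereoisomer, with a configuration given at C6, C3 and C8.

All energies are electronic energies in the gas phase; the geometries come from B3LYP-D3(BJ)/def2-SVP and stay the same at both levels; each reaction energy is taken between the separate, relaxed molecules of the two sides. For this step the calculation gives a reaction energy of -61.2 kcal/mol at M06-2X/def2-TZVP and of -64.7 kcal/mol at ωB97M-V/def2-TZVP: a shift of -3.5 kcal/mol. Among the 85 steps counted for this class, the same change of level shifts the reaction energy by -2.9 kcal/mol in the median, by -3.6 kcal/mol to -2.5 kcal/mol in eight of ten; among those counted, this step lies inside that span. On a further step of the class, the class's rule gives its reaction energy at ωB97M-V/def2-TZVP as the one at M06-2X/def2-TZVP less 2.9 kcal/mol, usually to within 0.7 kcal/mol (how far the span above reaches from its median); such a margin covers the move from one level to the other and says nothing of the error left at the second. Worked on this step, -61.2 kcal/mol less 2.9 kcal/mol makes -64.1 kcal/mol, where ωB97M-V/def2-TZVP gives -64.7 kcal/mol; the difference, 0.6 kcal/mol, is inside the margin.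

How often such an estimate holds was counted on some computed cases of the class; for further cases it may hold less often.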